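The bonds to make and break stand in `C=[C:7]1C[N:5](C)[CH2:1][NH:8]1>>[NH:8]=[CH2:1].C=[C:7]1C[N:5]1C`: N5-C7 forms, N8-C7 breaks, C1-N5 breaks, and C1-N8 rises to a double bond. The ring of five atoms in the reactant opens. C1 and N8 leave as `C=N`, and the remaining atoms give `C=[C:7]1C[N:5]1C`, whose three-membered ring holds N5, C7 and a methylene carbon.

On which structures do the energies rest? The saddle point and the minima on both sides were optimised at B3LYP-D3(BJ)/def2-SVP. At the saddle point the reacting atoms N5, C7, N8 and C1 form a ring of four atoms. Every other level named here is a single point on those geometries. Two questions are open: how high is the barrier, and how far does the number differ from level to level?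

Take the height at the geometry's own level. Barriers are counted from the minimum at the reactant end of the path; unless something else is named they are given in electronic energy, in the gas phase, at B3LYP-D3(BJ)/def2-SVP. On that footing the calculation gives a 97.2 kcal/mol barrier in electronic energy above the minimum at the reactant end of the path at B3LYP-D3(BJ)/def2-SVP in the gas phase. For the two ends of the path it has a reaction energy in electronic energy between the minima at the two ends of the path at B3LYP-D3(BJ)/def2-SVP in the gas phase that comes to 50.8 kcal/mol.

What remains once the dispersion term is taken off, with the basis set unchanged? The single point at B3LYP/def2-SVP yields a 97.6 kcal/mol barrier in electronic energy above the minimum at the reactant end of the path at B3LYP/def2-SVP//B3LYP-D3(BJ)/def2-SVP in the gas phase. Beside it stands a reaction energy in electronic energy between the minima at the two ends of the path at B3LYP/def2-SVP//B3LYP-D3(BJ)/def2-SVP in the gas phase that comes to 48.4 kcal/mol. At B3LYP-D3(BJ)/def2-SVP, in electronic energy, the D3(BJ) dispersion term moves the barrier, counted from the minimum at the reactant end of the path, by 0.4 kcal/mol, which counts as about the same.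

What does another functional with a triple-zeta basis set give, in the shape of M06-2X/def2-TZVP? This single point yields a 96.0 kcal/mol barrier in electronic energy above the minimum at the reactant end of the path at M06-2X/def2-TZVP//B3LYP-D3(BJ)/def2-SVP in the gas phase. For the ends of the path there is a reaction energy in electronic energy between the minima at the two ends of the path at M06-2X/def2-TZVP//B3LYP-D3(BJ)/def2-SVP in the gas phase that comes to 48.4 kcal/mol. Set against B3LYP-D3(BJ)/def2-SVP, M06-2X/def2-TZVP//B3LYP-D3(BJ)/def2-SVP lowers the barrier, counted from the minimum at the reactant end of the path, by 1.2 kcal/mol, both in electronic energy in the gas phase.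

One level is left, ωB97M-V/def2-TZVP, on the same basis set. What stands there? Its single point yields a 97.4 kcal/mol barrier in electronic energy above the minimum at the reactant end of the path at ωB97M-V/def2-TZVP//B3LYP-D3(BJ)/def2-SVP in the gas phase. For the ends of the path there is a reaction energy in electronic energy between the minima at the two ends of the path at ωB97M-V/def2-TZVP//B3LYP-D3(BJ)/def2-SVP in the gas phase that comes to 50.1 kcal/mol. Set against B3LYP-D3(BJ)/def2-SVP, ωB97M-V/def2-TZVP//B3LYP-D3(BJ)/def2-SVP moves the barrier, counted from the minimum at the reactant end of the path, by 0.3 kcal/mol, which counts as about the same, both in electronic energy in the gas phase.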